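The forecaster could see the two starting molecules, the bonds that change, the level and the medium; it could see no number from the calculation, neither an energy nor a distance. The step as drawn is `[CH:9]#[N+:5][NH-:8].CC(C)(C)OC(=O)[C:4](C)=[CH2:6]>>CC(C)(C)OC(=O)[C@@:4]1(C)[NH:8][N:5]=[CH:9][CH2:6]1`.

The step drawn here, read from left to right, is a 1,3-dipolar cycloaddition of a nitrile imine to an alkene.

Partner A is `[CH:9]#[N+:5][NH-:8]`, which bears N5, N8 and C9, and partner B is `[CH2:6]=[C:4](C)C(=O)OC(C)(C)C`, which bears C4 and C6.

Start with the drawing. In partner A, C9 carries one hydrogen and is triple-bonded to N5, and N5 is joined to N8, which also carries one hydrogen. N5 has the formal plus charge and N8 the formal minus charge. In partner B, C6 is the bare methylene end of the double bond, while C4 carries a methyl group and the tert-butyl ester group. Two new bonds are needed: C9-C6 forms and N8-C4 forms, so a ring of five atoms closes, made up of C4, N8, N5, C9 and C6. C6-C4 drops to a single bond, and C9-N5 goes from triple to double as drawn. C4 ends up as a ring carbon with no hydrogen on it, bonded to N8, C6, the methyl group and the ester carbon.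

From these structures the forecaster reasoned that the ester group would polarize the alkene. It expected C6 to be the site most receptive to the carbon end of the dipole. The forecaster judged that a dipole with hydrogen alone on both ends would be very reactive. The forecaster expected a low barrier for that reason. It also expected some extra cost because N8 would have to attack C4, the carbon that carries both the methyl group and the ester group. The forecaster reasoned that the same polarization would make the two new bonds unequal at the transition state. C9-C6 was expected to be the shorter contact, and N8-C4 was expected to be the longer one. The forecaster concluded that an easy climb to an energy-releasing ring closure would put the transition state early.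

Now the calculation. The path has a single stage, and the saddle point has a single imaginary frequency of 367i cm-1. The saddle point is the s-cis form, with the oxygen of the carbonyl group on C4 on the same side of its bond to C4 as the double bond C6-C4.

At the new carbon-carbon contact the optimised structure has a C9-C6 distance of 2.22 Å at the transition state. The forecast of 2.20 Å for C9-C6 is 0.02 Å shorter than the calculated value and counts as a hit. On the nitrogen side the structure has an N8-C4 distance of 2.57 Å. The forecast of 2.50 Å for N8-C4 is 0.07 Å shorter than the calculated value and counts as a hit. For comparison, the finished ring has a C9-C6 distance of 1.51 Å at the product end of the path and an N8-C4 distance of 1.48 Å.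

How far have the bonds come? Bond orders are Wiberg bond orders in the IAO basis and charges are IAO charges, at B3LYP-D3(BJ)/def2-SVP. The two new bonds appear as C9-C6 with a bond order of 0.30 at the transition state and N8-C4 with a bond order of 0.16. Elsewhere in the ring the structure has C9-N5 with a bond order of 2.14, C6-C4 with a bond order of 1.60 and N5-N8 with a bond order of 1.49. The structure also has a synchronicity of 0.71 at the transition state. Along the path C9-C6 changes before N8-C4. Turning to the vibration, of the stretching of the two forming bonds in the imaginary mode, C9-C6 makes up 79%, and of the stretching of the two forming bonds in the imaginary mode, N8-C4 makes up 21%. Set against the product, C9-C6 has covered 29% of the way to its product bond order at the transition state, and N8-C4 has covered 16% of the way to its product bond order. The two forming bonds have made 23% of their change in bond order on average. The blind forecast that the transition state would be early holds: the transition state is early.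

Next come the frontier orbitals of the separate partners. Partner A has the HOMO of partner A at -6.5 eV at B3LYP-D3(BJ)/def2-SVP and the LUMO of partner A at -0.7 eV at B3LYP-D3(BJ)/def2-SVP. Partner B has the HOMO of partner B at -7.3 eV at B3LYP-D3(BJ)/def2-SVP and the LUMO of partner B at -1.1 eV at B3LYP-D3(BJ)/def2-SVP. The gap from the HOMO of partner B to the LUMO of partner A at B3LYP-D3(BJ)/def2-SVP, 6.6 eV, is larger than the gap from the HOMO of partner A to the LUMO of partner B at B3LYP-D3(BJ)/def2-SVP, 5.4 eV. Partner A has given up 0.09 e of charge at the transition state, and partner B has taken up 0.09 e of charge at the transition state.

That leaves the energy. Energies are given in electronic energy with zero-point energy at M06-2X/def2-TZVP//B3LYP-D3(BJ)/def2-SVP in the gas phase and a barrier is counted from the separated molecules, unless something else is named. The whole step comes with a reaction energy of -59.1 kcal/mol between the separate, relaxed molecules of the two sides, in electronic energy with zero-point energy at M06-2X/def2-TZVP//B3LYP-D3(BJ)/def2-SVP in the gas phase.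

The climb to the saddle point is the last question. Keeping the structures of the saddle point and of the minima on both sides as B3LYP-D3(BJ)/def2-SVP gave them, the barrier in electronic energy with zero-point energy above the separated molecules in the gas phase is 4.1 kcal/mol at M06-2X/6-311+G(d,p), 6.8 kcal/mol at ωB97X-D/def2-TZVP and 6.0 kcal/mol at M06-2X/def2-TZVP. The blind forecast of 8.5 kcal/mol for the barrier in electronic energy with zero-point energy above the separated molecules at M06-2X/def2-TZVP//B3LYP-D3(BJ)/def2-SVP in the gas phase lies 2.5 kcal/mol over the calculated value.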